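I look at the drawing first: `C[C:8]#[N+:1][N-:3]c1ccc(F)cc1.FC(F)(F)[N:9]=[CH2:5]>>C[C:8]1=[N:1][N:3](c2ccc(F)cc2)[CH2:5][N:9]1C(F)(F)F`. C8 carries a methyl group and is bonded to N1. N1 sits between C8 and N3 and bears the positive formal charge, and N3 bears the negative one. N3 also carries a fluorophenyl ring. N9 carries a trifluoromethyl group. C5 is a methylene end, joined to N9 by a double bond. The step drawn here, read from left to right, is a 1,3-dipolar cycloaddition of a nitrile imine to an imine. Partner A is `C[C:8]#[N+:1][N-:3]c1ccc(F)cc1`, which bears N1, N3 and C8, and partner B is `[CH2:5]=[N:9]C(F)(F)F`, which bears C5 and N9.

Now I list the changes. Two bonds form: C8-N9 and N3-C5. N9-C5 drops to a single bond. C8-N1 is drawn triple on the left and double on the right. The new ring has five atoms: C8, N1, N3, C5 and N9. I have four questions. How long are the new bonds at the transition state? How far has each come? Which partner gives electrons? How high is the barrier?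

I take the lengths. The optimised structure has 2.29 Å for C8-N9 and 2.19 Å for N3-C5 at the transition state. For scale I set the product beside them: C8-N9 at 1.42 Å at the product end of the path and N3-C5 at 1.46 Å.

Next I want bond orders. Bond orders are Wiberg bond orders in the IAO basis and charges are IAO charges, at B3LYP-D3(BJ)/def2-SVP. The old bonds count too, and I note a bond order of 2.19 for C8-N1 at the transition state, a bond order of 1.60 for N9-C5 and a bond order of 1.31 for N1-N3. How far has each new bond come? C8-N9 has covered 19% of the way to its product bond order, and N3-C5 has covered 29% of the way to its product bond order. On average the two forming bonds stand at 24% of their change in bond order. I place the saddle point now. The transition state is early. Does the path break into parts? Along the path the bonds change in one stage.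

On to the electrons. Partner A has given up 0.17 e of charge at the transition state. I check the frontier orbitals, and the gap from the HOMO of partner A to the LUMO of partner B at B3LYP-D3(BJ)/def2-SVP, 3.7 eV, is smaller than the gap from the HOMO of partner B to the LUMO of partner A at B3LYP-D3(BJ)/def2-SVP, 7.3 eV.

Now the energies. Unless the sentence names something else, read every energy as electronic energy at ωB97M-V/def2-TZVP on geometries from B3LYP-D3(BJ)/def2-SVP in the gas phase and every barrier as measured from the complex of the two partners. What does it cost to bend each partner into shape? The electronic distortion energy of partner A at B3LYP-D3(BJ)/def2-SVP in the gas phase, 11.2 kcal/mol, is larger than that of partner B, 5.1 kcal/mol. Against that stands an electronic interaction energy of -22.4 kcal/mol between the two distorted partners at the transition state at B3LYP-D3(BJ)/def2-SVP in the gas phase. How high is the climb? The calculation gives a barrier of 5.0 kcal/mol above the complex of the two partners, in electronic energy at ωB97M-V/def2-TZVP//B3LYP-D3(BJ)/def2-SVP in the gas phase. Where does the step end? I land at a reaction energy of -57.0 kcal/mol between the minima at the two ends of the path, in electronic energy at ωB97M-V/def2-TZVP//B3LYP-D3(BJ)/def2-SVP in the gas phase.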